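In `[CH:2]#[N+:6][CH2-:8].COC(=O)[C:9](CO)=[CH2:3]>>COC(=O)[C@@:9]1(CO)[CH2:8][N:6]=[CH:2][CH2:3]1`, the bonds to be made are C2-C3 and C8-C9. As drawn, from left to right, this step is a 1,3-dipolar cycloaddition of a nitrile ylide to an alkene. C3-C9 drops to a single bond, and no bonded pair of atoms comes apart. On the left stands the ylide `[CH:2]#[N+:6][CH2-:8]`, a chain of three heavy atoms: C2 carries one hydrogen and is triply bonded to N6, which bears the formal positive charge, and C8 is a methylene end bonded to N6, with the formal negative charge. The alkene `[CH2:3]=[C:9](CO)C(=O)OC` has a methylene end, C3, doubly bonded to C9, and C9 carries a methyl ester group and a hydroxymethyl group. The product `COC(=O)[C@:9]1(CO)[CH2:3][CH:2]=[N:6][CH2:8]1` is a neutral molecule with one ring. That ring has five members, four carbon atoms and one nitrogen atom. In the product, C2, with its one hydrogen, is joined to N6 by a double bond and to the methylene carbon C3 by a single bond. N6 carries no formal charge, and C8 is a methylene group between N6 and C9. C9 is bonded to C3, C8, the ester carbon and the hydroxymethyl carbon, and it is drawn as a stereocentre of one configuration. By reaction energy is meant the difference between the separate, relaxed molecules of the two sides; one set of geometries, optimised at B3LYP-D3(BJ)/def2-SVP, serves both levels; all energies are electronic energies in the gas phase. From B3LYP/def2-SVP to B3LYP-D3(BJ)/def2-SVP this step's reaction energy goes from -64.7 kcal/mol to -71.7 kcal/mol; the shift is -7.0 kcal/mol. Among the 262 steps counted for this class, shifts run from -9.0 kcal/mol to -6.1 kcal/mol in eight cases of ten, with a median of -7.4 kcal/mol; among those counted, this step lies inside that span. As to a further step of the class, its reaction energy at B3LYP/def2-SVP less 7.4 kcal/mol stands for the one at B3LYP-D3(BJ)/def2-SVP, allowing 1.6 kcal/mol, as far as that span reaches from the median; such a margin covers the move from one level to the other and says nothing of the error left at the second. For this step the rule yields -64.7 kcal/mol less 7.4 kcal/mol, that is -72.1 kcal/mol; the value computed at B3LYP-D3(BJ)/def2-SVP is -71.7 kcal/mol, 0.4 kcal/mol away, inside the margin.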